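Note to self, reaction as drawn: `CC(C)[C:8]#[N+:6][N-:1][C:3](c1ccccc1)=[O:9]>>CC(C)[c:8]1[n:6][n:1][c:3](-c2ccccc2)[o:9]1`. Start with the groups: an isopropyl group sits on C8 and a phenyl group on C3. As drawn, from left to right, this step is a ring closure of an N-acyl nitrile imine to a 1,3,4-oxadiazole.

In the reactant, C8 is joined to N6 by a triple bond, and N6 carries the formal plus charge. N1, the next atom along the chain, carries the formal minus charge and is bonded to the acyl carbon C3, which holds O9 by a double bond. C8 and O9 are the two ends of this chain. The product is a five-membered ring of C8, N6, N1, C3 and O9, drawn with no formal charges. The one new bond is C8-O9, which forms and closes the ring. C3-O9 drops to a single bond, leaving O9 bonded to both C3 and C8. In a Kekulé drawing of the product, N1-C3 rises to a double bond, and C8-N6 goes from triple to double.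

As its zero a barrier has the reactant at its lowest located minimum; every barrier here is an electronic energy at B3LYP-D3(BJ)/def2-SVP; the geometries are those optimised in the gas phase, and a solvent model enters by single-point energies on them. In the gas phase this step's barrier is 6.1 kcal/mol; in a conductor-like polarizable continuum model of toluene it is 6.9 kcal/mol, and the shift is +0.8 kcal/mol. Looking at all 134 counted steps of this class, this change of medium moves the barrier by +0.8 kcal/mol in the median; +0.3 kcal/mol to +1.0 kcal/mol covers eight of ten steps; this step belongs to those counted and lies within that span. As for a further step of this class, to get the barrier in the conductor-like model of toluene, add 0.8 kcal/mol to the one in the gas phase; the margin that goes with the estimate is 0.5 kcal/mol, the span's greatest distance from the median; the margin is on the shift alone, not on how true the continuum model is; at 0.5 kcal/mol the margin is over half of the median's 0.8 kcal/mol: the rule says which way the barrier shifts rather than how far. Put to this step, the rule gives 6.1 kcal/mol plus 0.8 kcal/mol, or 6.9 kcal/mol: to the tenth the barrier computed in the conductor-like model of toluene; with nothing added the gap would be 0.8 kcal/mol.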